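Student: For this step, `COC(=O)c1c[n:5][c:6]([N:4]=[N+:9]=[N-:8])cn1>>COC(=O)c1c[n:5]2[c:6](cn1)[n:4][n:9][n:8]2`, how high is the barrier and where does the transition state stand?

Tutor: Begin with what the forecaster could see. It had the structures, the bonds that change, the level, the medium and the question asked. It had no number from the calculation. As drawn, from left to right, this step is an azide-tetrazole ring closure.

Read the left side with me. The ring is six-membered and holds two nitrogens, N5 and one opposite it. C6 stands next to N5 and bears the azide chain of N4, N9 and N8. The ester group stands on the ring carbon opposite C6. On the right side N8 is bonded to N5. That N5-N8 bond forms in this step, and the drawn step breaks no bond. In the product a five-membered ring shares an edge with the six-membered ring.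

Now follow the forecaster. The forecaster reasoned that N5 would have to donate its lone pair toward N8. It argued that the second ring nitrogen and the ester group would both pull electron density from N5. The forecaster reasoned that this poorer donor would push the barrier upward. It assumed that turning the azide toward N5 would add a little as well. It also thought that the step should stay accessible since the atoms would be held within one molecule. The forecaster pictured a partly made N5-N8 bond at the transition state that would still be longer than the final single bond. It concluded that this distance would make the transition state central.

Student: What did the calculation make of all that?

Tutor: Let us fix its terms: what follows is enthalpy at ωB97M-V/def2-TZVP on geometries from B3LYP-D3(BJ)/def2-SVP in the gas phase wherever nothing else is named, with each barrier counted from the minimum at the reactant end of the path. The barrier is the first thing to settle. The barrier in enthalpy above the minimum at the reactant end of the path in the gas phase, always with the saddle point and the minima on both sides as optimised at B3LYP-D3(BJ)/def2-SVP, comes to 20.2 kcal/mol at B3LYP-D3(BJ)/def2-SVP, 17.1 kcal/mol at B3LYP-D3(BJ)/6-31G(d), 23.0 kcal/mol at M06-2X/def2-TZVP, 19.2 kcal/mol at PBE0-D3(BJ)/def2-TZVP and 19.6 kcal/mol at ωB97M-V/def2-TZVP. The blind forecast of 23.0 kcal/mol for the barrier in enthalpy above the minimum at the reactant end of the path at ωB97M-V/def2-TZVP//B3LYP-D3(BJ)/def2-SVP in the gas phase came out 3.4 kcal/mol too high.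

Now the shape of the route. The path has a single stage, and its saddle point has a single imaginary frequency of 277i cm-1. Across that route the calculation has a reaction energy in enthalpy between the minima at the two ends of the path at ωB97M-V/def2-TZVP//B3LYP-D3(BJ)/def2-SVP in the gas phase that comes to -2.2 kcal/mol.

Student: And the new bond itself?

Tutor: The optimised structures have an N5-N8 distance of 1.35 Å at the product end of the path and an N5-N8 distance of 1.94 Å at the transition state. The forecast of 1.95 Å for N5-N8 came out 0.01 Å too long, which counts as a hit.

Next comes the electronic side of that saddle point. The bond orders are of Wiberg's kind, in the IAO basis and the charges are IAO charges, at B3LYP-D3(BJ)/def2-SVP. Along the atoms of the closing ring, the saddle point has a bond order of 0.48 for N5-N8 at the transition state, a bond order of 1.24 for C6-N4 and a bond order of 2.09 for N9-N8. For the ring nitrogen the charges are -0.29 e on N5 at the reactant end of the path and -0.16 e on N5 at the transition state. For the azide end the pair is -0.11 e on N8 at the reactant end of the path and -0.05 e on N8 at the transition state.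

Student: So where does the saddle point stand between reactant and product?

Tutor: Take the forming bond as the measure: N5-N8 has covered 39% of the way to its product bond order. The blind forecast that the transition state would be central does not hold: the transition state is early.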